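`C[CH2:3]C.C[C:6](C)(C)[CH:9]=O`

As drawn, the reacting carbon C3 of propane, `C[CH2:3]C`, is the centre of the chain: it carries two methyl groups and two hydrogens, one of them H3. The partner, the aldehyde `C[C:6](C)(C)[CH:9]=O`, has a quaternary carbon C6 that bears three methyl groups and is joined to the aldehyde carbon C9, and C9 carries one hydrogen and a doubly bonded oxygen. The whole step is written `C[CH2:3]C.C[C:6](C)(C)[CH:9]=O>>C[CH:6](C)C.C[CH:3](C)[CH:9]=O`. The steps classed with this one are steps that start from two molecules, taken from a public data set and computed anew; they share one pattern of bonds with it: a carbon-carbon bond forms, a carbon-hydrogen bond forms, a carbon-carbon bond breaks and a carbon-hydrogen bond breaks. For the class it counts which bonds change and which of them share an atom, nothing else in the molecules; no member has more than 10 non-hydrogen atoms. Neither molecule carries a formal charge, and neither contains a ring. C6 bears no hydrogen in the aldehyde, and the one heteroatom of the pair, the oxygen, sits on C9. Each molecule hands one unit to the other: propane gives up H3, and the aldehyde gives up C9 with its hydrogen and oxygen. The C3-H3 bond breaks and the C6-C9 bond breaks. At the saddle point the reacting atoms C3, H3, C6 and C9 form a ring of four atoms. New in the products are the C6-H3 bond, which gives C6 three methyl groups and H3 in `C[CH:6](C)C`, and the C9-C3 bond, which gives C3 two methyl groups, one hydrogen and the aldehyde carbon in `C[CH:3](C)[CH:9]=O`. Barriers from the separated molecules, in electronic energy, in the gas phase, on geometries optimised at B3LYP-D3(BJ)/def2-SVP. This step's barrier is 82.1 kcal/mol at M06-2X/def2-TZVP and 83.8 kcal/mol at ωB97M-V/def2-TZVP: it moves by +1.7 kcal/mol. Among the 86 steps of its class computed alike the median move is +1.5 kcal/mol; between +0.8 kcal/mol and +1.9 kcal/mol lie eight of ten: this step lies inside that span. The barrier at ωB97M-V/def2-TZVP of a next step computed alike is estimated by its barrier at M06-2X/def2-TZVP with the class's median added, give or take 0.7 kcal/mol: the sum lay that near in eight of ten or more of the steps counted. If nothing is added, this step's barrier at M06-2X/def2-TZVP is 1.7 kcal/mol off the one at ωB97M-V/def2-TZVP; the class's median added gives a sum of 83.6 kcal/mol, 0.2 kcal/mol away: within the allowance. The 86 steps counted include this step.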